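`CO/[CH:6]=[CH:4]/[CH2:5][B:2](Cl)Cl>>CO[C@@H:6]([CH:4]=[CH2:5])[B:2](Cl)Cl`

`N#CC/[CH:6]=[CH:4]/[CH2:5][B:2](Cl)Cl>>N#CC[C@H:6]([CH:4]=[CH2:5])[B:2](Cl)Cl`

The two reactions shown share their class: either one, taken from left to right as drawn, is a 1,3-borotropic shift of an allylboron compound.

Both reactions share a three-carbon chain, C5, C4 and C6, and a boron atom, B2, bearing two chlorines. On the left-hand side of each reaction, B2 stands on the end carbon C5, and C4 and C6 are the alkene carbons. On the right-hand side, B2 stands on C6, and C4 and C5 make up a terminal vinyl group. The new bond is B2-C6, and B2-C5 is lost. C4-C6 drops to a single bond, and C5-C4 rises to a double bond. The one group that is changed sits on C6: a methoxy group in the methoxy member, a cyanomethyl group in the cyanomethyl member. Methoxy is attached through its oxygen, cyanomethyl through a methylene carbon, with the cyano group one atom beyond. On both sides the changed group stands directly on C6, an atom whose bonds change; on the right-hand side it shares that carbon with B2.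

Two reaction energies within 1.0 kcal/mol of each other are too close to call; otherwise the more negative one is named as the lower; both reaction energies are defined alike: the difference between the reactant and the product, each at its lowest located minimum, with the left-hand side subtracted; neither the kind of energy nor the medium changes: each number is an electronic reaction energy in the gas phase; reactants and products keep the structures optimised at B3LYP-D3(BJ)/def2-SVP, at whichever level their energy is computed.

For the reaction energy at M06-2X/def2-TZVP the calculation returns 8.4 kcal/mol for the methoxy member and 2.2 kcal/mol for the cyanomethyl member, so that the cyanomethyl member lies 6.2 kcal/mol lower.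

The methoxy member's reaction energy at ωB97M-V/def2-TZVP amounts to 7.9 kcal/mol, the cyanomethyl member's to 2.2 kcal/mol: the cyanomethyl member is lower in reaction energy by 5.7 kcal/mol.

Run the cyanomethyl member's reaction forwards and the methoxy member's backwards, on paper: the energy of that exchange is the cyanomethyl member's reaction energy less the methoxy member's.

The step from M06-2X/def2-TZVP to ωB97M-V/def2-TZVP changes the reaction energy of the methoxy member by -0.5 kcal/mol and that of the cyanomethyl member by 0.0 kcal/mol; with its sign, the difference is -6.2 kcal/mol before and -5.7 kcal/mol after the change, 0.5 kcal/mol apart.

Within the class (130 counted pairs from 95 reactions), the median shift of a reaction energy is 0.4 kcal/mol in size, the median change of a difference 0.6 kcal/mol; eight in ten differences change by 1.0 kcal/mol or less; a lower member can be named at M06-2X/def2-TZVP in 99 pairs: at ωB97M-V/def2-TZVP the same member is lower in 95, the other in none, and the call is too close in 4; this pair is one of the pairs counted for the class.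

If a pair is a new one of this class, the difference at ωB97M-V/def2-TZVP can be put equal to the one at M06-2X/def2-TZVP, a rule that is off by 1.0 kcal/mol or less eight times out of ten; the ranking is kept in 95 of 99 ranked pairs; for a single reaction energy the median shift, 0.4 kcal/mol, is not above the 0.6 kcal/mol by which a difference changes; the 1.0 kcal/mol reflects how the differences scatter, not how accurate either level is.

This pair: a change of 0.5 kcal/mol in the difference, within the 1.0 kcal/mol that covers eight pairs in ten; the ranking is the same both times: the cyanomethyl member lies lower at M06-2X/def2-TZVP and at ωB97M-V/def2-TZVP.

How often such an estimate holds was counted on some computed cases of the class; for further cases it may hold less often.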